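What is the barrier to the step `c1cc([C:1]2=[CH:3][C:5](=[O:6])[C:8](=[O:2])[O:9]2)ccc1C1CC1>>c1cc([C:1]([CH:3]=[C:5]=[O:6])=[O:9])ccc1C1CC1.[C-:8]#[O+:2]`, and how does its number depend on the starting point, the level and the medium?

The reactant has a five-membered ring. C8 carries O2 as a carbonyl oxygen and is bonded to O9 and C5. C5 carries O6 as another carbonyl oxygen. C1, the other neighbour of O9, bears a phenyl ring with a para cyclopropyl group and is double-bonded to C3. The bonds O9-C8 and C8-C5 break, and C8 leaves with O2 as carbon monoxide. In the remaining chain, O9-C1 rises to a double bond, C3-C1 drops to a single bond and C5-C3 rises to a double bond. The step drawn here, read from left to right, is a loss of carbon monoxide from a furan-2,3-dione to an alpha-oxoketene.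

The forecaster reasoned that both bonds that break were already weakened. It reasoned that C8-C5 joined two carbonyl carbons and that O9 would gain a full carbonyl double bond to C1. From the structures one would expect carbon monoxide to be a very stable leaving fragment. The forecaster judged that its new triple bond would be offset by the loss of the carbon-carbon and carbon-oxygen single bonds. It thought that the ketene would not be especially stabilized, and it expected the step to cost energy.

Unless something else is named, an energy here is an electronic energy at ωB97M-V/def2-TZVP on geometries from B3LYP-D3(BJ)/def2-SVP in the gas phase, and a barrier is counted from the reactant at its lowest located minimum. The calculation finds a barrier of 28.5 kcal/mol in electronic energy above the reactant at its lowest located minimum at ωB97M-V/def2-TZVP//B3LYP-D3(BJ)/def2-SVP in the gas phase. On the height of the saddle point, the blind forecast of 32.0 kcal/mol for the barrier in electronic energy above the reactant at its lowest located minimum at ωB97M-V/def2-TZVP//B3LYP-D3(BJ)/def2-SVP in the gas phase lies 3.5 kcal/mol over the calculated value.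

The step starts from one molecule. The path itself has a minimum on the reactant side. Counted from there, the path shows a barrier of 28.5 kcal/mol in electronic energy above the minimum at the reactant end of the path at ωB97M-V/def2-TZVP//B3LYP-D3(BJ)/def2-SVP in the gas phase.

The level is the next thing to vary. The barrier in electronic energy above the reactant at its lowest located minimum in the gas phase, always with the saddle point and the minima on both sides as optimised at B3LYP-D3(BJ)/def2-SVP, comes to 28.9 kcal/mol at B3LYP-D3(BJ)/def2-SVP, 28.3 kcal/mol at B3LYP/6-31G(d), 29.8 kcal/mol at M06-2X/def2-TZVP, 33.3 kcal/mol at ωB97X-D/def2-SVP and 28.5 kcal/mol at ωB97M-V/def2-TZVP. Taking the other levels in turn, set against B3LYP-D3(BJ)/def2-SVP, B3LYP/6-31G(d)//B3LYP-D3(BJ)/def2-SVP moves the barrier, counted from the reactant at its lowest located minimum, by 0.6 kcal/mol, which counts as about the same, both in electronic energy in the gas phase. Next in line, set against B3LYP-D3(BJ)/def2-SVP, M06-2X/def2-TZVP//B3LYP-D3(BJ)/def2-SVP moves the barrier, counted from the reactant at its lowest located minimum, by 0.9 kcal/mol, which counts as about the same, both in electronic energy in the gas phase. Last, set against B3LYP-D3(BJ)/def2-SVP, ωB97X-D/def2-SVP//B3LYP-D3(BJ)/def2-SVP raises the barrier, counted from the reactant at its lowest located minimum, by 4.4 kcal/mol, both in electronic energy in the gas phase.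

The remaining variations concern the medium. Going from the gas phase to a conductor-like polarizable continuum model of toluene at B3LYP-D3(BJ)/def2-SVP, in electronic energy, raises the barrier, counted from the reactant at its lowest located minimum, by 1.9 kcal/mol, and going from the gas phase to the SMD (solvation model based on density) continuum model of toluene at B3LYP-D3(BJ)/def2-SVP, in electronic energy, raises the barrier, counted from the reactant at its lowest located minimum, by 3.1 kcal/mol. The other solvent is treated with the same two models. Going from the gas phase to a conductor-like polarizable continuum model of acetonitrile at B3LYP-D3(BJ)/def2-SVP, in electronic energy, raises the barrier, counted from the reactant at its lowest located minimum, by 3.6 kcal/mol, and going from the gas phase to the SMD (solvation model based on density) continuum model of acetonitrile at B3LYP-D3(BJ)/def2-SVP, in electronic energy, raises the barrier, counted from the reactant at its lowest located minimum, by 4.8 kcal/mol.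

What remains is where the step leads. The step has a reaction energy of 12.9 kcal/mol in electronic energy between the minima at the two ends of the path at ωB97M-V/def2-TZVP//B3LYP-D3(BJ)/def2-SVP in the gas phase. It also has a reaction energy of 19.9 kcal/mol in electronic energy between the minima at the two ends of the path at B3LYP-D3(BJ)/def2-SVP in the gas phase. Finally it shows a reaction energy of 14.8 kcal/mol in electronic energy between the separate, relaxed molecules of the two sides at ωB97M-V/def2-TZVP//B3LYP-D3(BJ)/def2-SVP in the gas phase. The blind forecast of 10.0 kcal/mol for the reaction energy in electronic energy between the separate, relaxed molecules of the two sides at ωB97M-V/def2-TZVP//B3LYP-D3(BJ)/def2-SVP in the gas phase lies 4.8 kcal/mol under the calculated value.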